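`[CH3:7][OH:3].C1CC([C:6](C2CC2)=[O:9])C1`

Student: My ketones differ only in one group on the carbonyl carbon, and methanol supplies the hydrogens. What does that group do to the reaction?

Tutor: How high is the barrier for passing two hydrogens from methanol to a ketone, and which other quantity moves with it as the group on C6 is exchanged?

Let us begin with one drawn case, the cyclobutyl member: `[CH3:7][OH:3].C1CC([C:6](C2CC2)=[O:9])C1>>[CH2:7]=[O:3].C1CC([C@H:6](C2CC2)[OH:9])C1`. On the left stands methanol, `[CH3:7][OH:3]`, with H3 on O3 and H7 on C7. Beside it stands the ketone `[O:9]=[C:6](C1CCC1)C1CC1`, whose carbon C6 carries a double bond to O9. Now follow the two hydrogens. H7 moves from carbon to carbon, and H3 moves from oxygen to oxygen. H7-C6 forms and H3-O9 forms. H7-C7 breaks and O3-H3 breaks. C7-O3 rises to a double bond, and C6-O9 drops to a single bond. The products are formaldehyde, `C=O`, and the alcohol `O[C@H](C1CCC1)C1CC1`. All four members share this same exchange of bonds.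

What differs between them? Every ketone in the series carries a three-membered carbon ring. That ring stays in place from member to member. The group that varies is the second substituent on C6, bonded directly to the reacting carbon. In the cyclobutyl member it is a saturated ring of four carbons. The ketones `[O:9]=[C:6](c1ccc(F)cc1)C1CC1` and `N#Cc1ccc([C:6](=[O:9])C2CC2)cc1` each carry a six-membered carbon ring drawn with alternating double bonds, and the fluorine or the cyano group stands on the ring position opposite the point of attachment. The ketone `[O:9]=[C:6](c1ccco1)C1CC1` carries a five-membered ring that contains one oxygen. The ring oxygen of the 2-furyl member stands next to the ring carbon bonded to C6. Two groups result as drawn: one member with a saturated carbon on C6, and three members with an unsaturated ring carbon on C6.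

Now the height of the barrier. Energies are given in electronic energy at ωB97M-V/def2-TZVP//B3LYP-D3(BJ)/def2-SVP in the gas phase, unless something else is named, and a barrier is counted from the separated molecules. Set the saturated ring beside the fluorine-bearing ring: the barrier in electronic energy above the separated molecules at ωB97M-V/def2-TZVP//B3LYP-D3(BJ)/def2-SVP in the gas phase for the 4-fluorophenyl member, 34.5 kcal/mol, is higher than that for the cyclobutyl member, 32.9 kcal/mol. The two remaining ketones go side by side as well: the barrier in electronic energy above the separated molecules at ωB97M-V/def2-TZVP//B3LYP-D3(BJ)/def2-SVP in the gas phase for the 2-furyl member, 35.0 kcal/mol, is higher than that for the 4-cyanophenyl member, 33.7 kcal/mol. Over all four, the calculation gives a range of 2.1 kcal/mol between the lowest and the highest value of the barrier in electronic energy above the separated molecules at ωB97M-V/def2-TZVP//B3LYP-D3(BJ)/def2-SVP in the gas phase in the series.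

Which other quantity moves with these barriers? Take the energy of the overall change, one ketone at a time. Start with a reaction energy of 12.1 kcal/mol in electronic energy between the separate, relaxed molecules of the two sides at ωB97M-V/def2-TZVP//B3LYP-D3(BJ)/def2-SVP in the gas phase for the cyclobutyl member. Next to it stands a reaction energy of 12.5 kcal/mol in electronic energy between the separate, relaxed molecules of the two sides at ωB97M-V/def2-TZVP//B3LYP-D3(BJ)/def2-SVP in the gas phase for the 4-fluorophenyl member. Then comes a reaction energy of 14.0 kcal/mol in electronic energy between the separate, relaxed molecules of the two sides at ωB97M-V/def2-TZVP//B3LYP-D3(BJ)/def2-SVP in the gas phase for the 2-furyl member. The remaining ketone shows a reaction energy of 11.1 kcal/mol in electronic energy between the separate, relaxed molecules of the two sides at ωB97M-V/def2-TZVP//B3LYP-D3(BJ)/def2-SVP in the gas phase for the 4-cyanophenyl member.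

Now to the transition state itself, and first to the yardstick: bond orders are Wiberg bond orders in the IAO basis, at B3LYP-D3(BJ)/def2-SVP. Where on the way from reactants to products does the saddle point lie? The transition state is central in all four members. How far have the four bonds come? On average the four forming and breaking bonds stand at 54% of their change in bond order at the transition state of the cyclobutyl member, and on average the four forming and breaking bonds stand at 56% of their change in bond order at the transition state of the 4-fluorophenyl member. For the other two ketones, on average the four forming and breaking bonds stand at 57% of their change in bond order at the transition state of the 2-furyl member, and on average the four forming and breaking bonds stand at 55% of their change in bond order at the transition state of the 4-cyanophenyl member.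

How evenly do the bonds change? The optimised structures carry a synchronicity of 0.94 at the transition state of the cyclobutyl member and a synchronicity of 0.92 at the transition state of the 4-fluorophenyl member. The other two ketones have a synchronicity of 0.91 at the transition state of the 2-furyl member and a synchronicity of 0.93 at the transition state of the 4-cyanophenyl member.

Next, take each moving hydrogen alone: H3 between O3 and O9, H7 between C7 and C6. At the transition state of the cyclobutyl member, H3-O9 and O3-H3 are about equally far along, and at the transition state of the cyclobutyl member, H7-C7 and H7-C6 are about equally far along. What happens between the two hydrogens? One ketone has something of its own to show here. H3-O9 is further along than H7-C6 at the transition state of the 2-furyl member, and at the transition state of the 2-furyl member, H7-C6 is less advanced than O3-H3. Its optimised structure has lengths of 1.36 Å for H7-C6 and 1.10 Å for H3-O9 and 1.34 Å for H7-C7 and 1.30 Å for O3-H3 at the transition state of the 2-furyl member. Set beside these, the same four bonds appear with lengths of 1.35 Å for H7-C6 and 1.13 Å for H3-O9 and 1.34 Å for H7-C7 and 1.27 Å for O3-H3 at the transition state of the cyclobutyl member.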